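Notes for later, starting at the reactant end of the path, where every bond stands as drawn on the left side of this reaction: `CCOC(=O)[C:3]1=[CH:2]CCC[C@@H:6]1[N:5]=[N+:1]=[N-:4]>>CCOC(=O)[C:3]1=[CH:6]CCC[C@H:2]1[N:4]=[N+:1]=[N-:5]`. The ring on the left holds six carbons and one double bond. C3 carries the ethyl ester group and is tied by that double bond to C2, which bears one hydrogen. C6, the other ring neighbour of C3, carries the azide through N5. The nitrogen chain runs N5, N1, N4, with the positive formal charge on N1 and the negative one on N4. On the right the azide sits on C2 through N4, the double bond joins C3 and C6, and the negative formal charge stands on N5. The step drawn here, read from left to right, is a [3,3]-sigmatropic shift of an allylic azide (Winstein rearrangement). The two sides of this step are mirror images of one molecule, which a drawing without stereo marks does not show: the step is degenerate.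

Read off the drawing, one bond forms, N4-C2, and one breaks, N5-C6. In the same step C6-C3 rises to a double bond and C3-C2 drops to a single bond. The outer carbons are C2 and C6, the outer nitrogens are N4 and N5, and the step swaps which nitrogen is tied to which carbon. The ester group stays on C3 on both sides, and the three ring methylene groups between C2 and C6 carry no label.

A convention for the energies: what follows is electronic energy at B3LYP-D3(BJ)/def2-SVP in the gas phase wherever nothing else is named, with each barrier counted from the minimum at the reactant end of the path. For the bonds, charges are IAO charges and bond orders are Wiberg bond orders in the IAO basis. Now watch N4-C2 and N5-C6 along the path. 4% into the stretch of the path in which the bonds change, the electronic energy at B3LYP-D3(BJ)/def2-SVP in the gas phase stands at 9.3 kcal/mol above the minimum at the reactant end of the path; N4-C2 is 2.66 Å long (bond order 0.04), N5-C6 is 1.56 Å long (0.84).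

Where does the transition state lie? The transition state lies at 50% of the stretch of the path in which the bonds change. And how do N4-C2 and N5-C6 stand there? 50% into the stretch of the path in which the bonds change, the electronic energy at B3LYP-D3(BJ)/def2-SVP in the gas phase stands at 24.2 kcal/mol above the minimum at the reactant end of the path; N4-C2 is 2.15 Å long (bond order 0.32), N5-C6 is 2.15 Å long (0.32). The two forming and breaking bonds have made 50% of their change in bond order at the transition state, on average: by that measure (under 40% early, over 60% late) it is central; where it lies on the way, in per cent of the stretch, is another measure. The crest of the path comes out as a barrier of 24.2 kcal/mol in electronic energy above the minimum at the reactant end of the path at B3LYP-D3(BJ)/def2-SVP in the gas phase. Beside it stands a barrier of 26.5 kcal/mol in electronic energy above the minimum at the reactant end of the path at ωB97M-V/def2-TZVP//B3LYP-D3(BJ)/def2-SVP in the gas phase.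

Do N5-C6 and N4-C2 change together, or one after the other? Along the path N5-C6 changes before N4-C2. Along the path the bonds change in one stage. In numbers, N5-C6 reaches half of its change at 38% of the stretch of the path in which the bonds change, and N4-C2 reaches half of its change at 62% of that stretch.

At C3 the drawn change is a shift of the double bond from the C2 side to the C6 side. Look once more at N4 on C2 and N5 on C6. 76% into the stretch of the path in which the bonds change, the electronic energy at B3LYP-D3(BJ)/def2-SVP in the gas phase stands at 18.1 kcal/mol above the minimum at the reactant end of the path; N4-C2 is 1.81 Å long (bond order 0.64), N5-C6 is 2.43 Å long (0.11). At 76% of that stretch the path is not yet at its end: the energy there lies 18.0 kcal/mol above the minimum at the product end of the path. Next comes a 0.1 kcal/mol reaction energy in electronic energy between the minima at the two ends of the path at B3LYP-D3(BJ)/def2-SVP in the gas phase.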